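A: Take the groups from the drawing: `O=C(c1c([nH]c2c(c1)cnc(OC)n2)=O)N(C[CH:9]=[CH2:4])c1c(Cl)ccc(C(N(C)Cc2cc(ccc2)Cl)=O)[c:5]1>>CN(Cc1cccc(c1)Cl)C(c1ccc(Cl)c2N(C[CH:9][CH2:4][c:5]12)C(=O)c1c([nH]c2c(cnc(OC)n2)c1)=O)=O`. C5 is the aryl carbon with the open valence. One neighbour of C5 bears the amide nitrogen, and the other neighbour bears the second amide group. Chlorine sits on the ring carbon at the far side of the nitrogen-bearing carbon.

B: And the alkene?

A: It belongs to the allyl group on that same nitrogen, which also carries a carbonyl group joined to the fused ring system. C9 is the inner alkene carbon, bonded to the methylene on nitrogen, and C4 is the methylene end.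

B: Which bonds change between the two drawings?

A: C4-C5 forms and C4-C9 turns into a single bond. No bond breaks as drawn, and the open valence stands on C9 in the product.

A: The change drawn is a closure of a six-membered ring by an aryl radical onto an allyl group.

B: How long are those two bonds at the transition state?

A: The optimised saddle point shows a C4-C5 length of 2.41 Å in the transition state, with C4-C9 at 1.34 Å at the saddle point.

B: And what are the lengths on either side of it?

A: The alkene bond shows C4-C9 measuring 1.32 Å at the path's reactant end. The ring bond shows a C4-C5 distance of 1.51 Å at the path's end, beside a C4-C9 separation of 1.49 Å at the path's product end.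

B: Now the energies. On what basis are they given?

A: For this step, numbers mean gas-phase electronic energy, counted from the reactant-side minimum. Both geometries and energies rest on a neural network potential, OrbMol v2.

B: How high is the climb?

A: The calculation returns a 2.3 kcal/mol barrier. The path started from one starting conformer.

B: And the energy of the step as a whole?

A: The step comes with a -39.3 kcal/mol reaction energy, between the minima at either end. The potential was trained to match ωB97M-V with def2-TZVPD.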